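How high is the barrier for this ring to move? I turn to the drawing.

`[CH2:5]1[CH2:2][N:8](/[C:3]([CH2:7]CCCCC)=N\S(=O)(=O)c2ccc(C)cc2)[CH2:6][CH2:1][O:4]1`

What happens here is a morpholine ring passing out of its chair. I read the moving part off the labels. The ring runs C2-C5-O4-C1-C6-N8, and N8 bonds back to C2. C2 and C6 are the carbons bonded to N8. C5 and C1 are the carbons bonded to O4. O4 sits across the ring from N8. Outside the ring, N8 bonds to C3. C3 carries a hexyl chain through C7 and an imine nitrogen. That nitrogen bears a sulfonyl group with a methylphenyl ring. These groups hang outside the moving part. No bond forms or breaks here. Only the ring changes its shape. Both geometries and energies rest on a neural network potential, OrbMol v2. First I set down the blind forecast, made from the drawing alone.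

The forecaster began from an ordinary saturated ring and then weighed the effect of O4, which carried no hydrogens and removed some torsional cost, although its short bonds tightened the ring, leaving only a small net change. The main influence seemed to be N8, whose lone pair was pulled toward C3 by the sulfonyl-bearing imine nitrogen, leaving N8 nearly flat. A flattened nitrogen already held part of the distortion that the crest demanded, which promised a somewhat lower barrier than the saturated baseline. The forecaster then saw the hexyl chain and the sulfonylimine crowding C2 and C6, twisting the amidine somewhat and destabilising the chair a little. A twist-boat could ease that crowding by splaying C2 and C6, so it was placed slightly lower than usual. The chain and the aryl sulfonyl group lay away from O4 and were judged spectators, apart from small dispersion contacts.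

Now the calculation. Where does the ring go? The ring begins as a chair and ends as a twist-boat. The potential imitates ωB97M-V/def2-TZVPD. I follow the geometry first. How far does the ring pucker? The total pucker of the ring is 0.55 Å in the chair, 0.59 Å in the transition state and 0.73 Å in the twist-boat. What does N8 do along the way? The angle sum at N8 is about 360° in the chair, 359° at the transition state and about 360° in the twist-boat. And what happens about the bond to C3? At the saddle point the tilt about C3-N8, counted from flat, comes to about 15°. The step ends short of the inverted chair, which was not calculated. Now the energies. Barriers count from the starting form, in gas-phase electronic energy. The path crests at a saddle point 7.8 kcal/mol above the start. A single initial conformer lies behind the barrier. I set that beside the forecast. The forecast of 9.5 kcal/mol for the barrier came out 1.7 kcal/mol too high. Where does the path end? The second minimum sits 2.7 kcal/mol above the first. I also get a barrier of 5.1 kcal/mol for the way back. For the end minus the start the forecast stood at 5.0 kcal/mol, 2.3 kcal/mol too high.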